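Bonds to make and bonds to break, by their atom labels: `C[O:5][CH2:9][CH:2](C)[N:4](C)C>>C[O:5][CH:2](C)[CH2:9][N:4](C)C`. This step is classed by the bonds that change in it: a carbon-nitrogen bond forms, a carbon-oxygen bond forms, a carbon-nitrogen bond breaks and a carbon-oxygen bond breaks; the other members are steps that start from one molecule, taken from two public data sets and computed anew, that share this pattern. The sorting looks at the changing bonds and at which of them share an atom, at nothing beyond in the molecule; the members hold up to 10 non-hydrogen atoms.

C9-N4 and C2-O5 are the two bonds to make; C9-O5 and C2-N4 are the two to break. The reactant is a neutral open-chain molecule, an ether and a tertiary amine in one, built on a three-carbon chain. C9 is the methylene end of that chain and carries O5; C2 is the next carbon along, joined directly to C9. O5 bears one methyl group besides C9, so the oxygen end is a methoxy group. N4 bears two methyl groups besides C2, so the nitrogen end is a dimethylamino group. C2 carries one hydrogen and the chain's terminal methyl group, and C9 carries two hydrogens. The oxygen and the nitrogen stand on neighbouring carbons, and the step trades their places. The reacting atoms are C2, C9, N4 and O5, and at the saddle point they form a ring of four atoms. In the product, an isomer of the reactant, the new C2-O5 bond puts the methoxy group on the branched carbon C2, and the new C9-N4 bond puts the dimethylamino group on the methylene carbon C9.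

The geometries come from B3LYP-D3(BJ)/def2-SVP; the barriers, electronic energies in the gas phase, count from the minimum at the reactant end of the path. The barrier of this step: 78.4 kcal/mol at B3LYP/def2-SVP; 78.2 kcal/mol at B3LYP-D3(BJ)/def2-SVP; the move, -0.2 kcal/mol. The class's own record, 107 steps computed alike: a median move of -0.2 kcal/mol, eight of ten from -0.8 kcal/mol to +0.3 kcal/mol: this step lies inside that span. In the median the class hardly moves, by -0.2 kcal/mol: what matters is the allowance; for a next step computed alike expect the barrier at B3LYP-D3(BJ)/def2-SVP within 0.6 kcal/mol of its barrier at B3LYP/def2-SVP plus the class's median: the sum lay that near in eight of ten or more of the steps counted. With nothing added this step's barriers at B3LYP/def2-SVP and at B3LYP-D3(BJ)/def2-SVP lie 0.2 kcal/mol apart; adding the median gives 78.2 kcal/mol and leaves 0.0 kcal/mol: within the allowance. This step is itself among the 107 steps counted.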